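We begin with the ring of atoms in which the bonds change, and we write the step on the board: `C[C:5]([O:6][CH2:4][C:3](C1CC1)=[CH2:8])=[S:7]>>C[C:5](=[O:6])[S:7][CH2:8][C:3](C1CC1)=[CH2:4]`. Let us walk along the labels. O6 and S7 are both bonded to C5, which also carries a methyl group. C4 and C8 are both bonded to C3, which also carries a three-membered carbon ring. The chain runs from S7 through C5, O6, C4 and C3 to C8, and the new bond S7-C8 closes the ring. At the saddle point these six reacting atoms form a ring, and its shape is a chair. O6-C4 breaks. C5-O6 rises to a double bond, and S7-C5 drops to a single bond. C4-C3 rises to a double bond, and C3-C8 drops to a single bond. As drawn, from left to right, this step is a [3,3] rearrangement of an O-allylic thiono compound to the S-allylic thiolo compound, drawn as one step.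

The saddle point and the minima on both sides are optimised at B3LYP-D3(BJ)/def2-SVP in gas phase. Every other level we meet today is a single point on those structures. How high is the barrier at each level, what reaction energy comes with it, and how far does each barrier stand from the one at the geometry's own level? For all that comes now, unless the sentence names something else, read every energy as electronic energy at B3LYP-D3(BJ)/def2-SVP in the gas phase and every barrier as measured from the reactant at its lowest located minimum.

At the geometry's own level, the calculation gives a 29.2 kcal/mol barrier at B3LYP-D3(BJ)/def2-SVP in the gas phase, in electronic energy, above the reactant at its lowest located minimum. Beside it we write a reaction energy of -12.9 kcal/mol at B3LYP-D3(BJ)/def2-SVP in the gas phase, in electronic energy, between the reactant and the product, each at its lowest located minimum.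

Our first single point keeps the basis set and comes out with a 31.6 kcal/mol barrier at B3LYP/def2-SVP//B3LYP-D3(BJ)/def2-SVP in the gas phase, in electronic energy, above the reactant at its lowest located minimum. Next to that barrier stands a reaction energy of -11.8 kcal/mol at B3LYP/def2-SVP//B3LYP-D3(BJ)/def2-SVP in the gas phase, in electronic energy, between the reactant and the product, each at its lowest located minimum. Set against B3LYP-D3(BJ)/def2-SVP, B3LYP/def2-SVP//B3LYP-D3(BJ)/def2-SVP raises the barrier, counted from the reactant at its lowest located minimum, by 2.4 kcal/mol; both barriers are in electronic energy in the gas phase.

Now we change the functional on that basis set, and the board shows a 35.5 kcal/mol barrier at ωB97X-D/def2-SVP//B3LYP-D3(BJ)/def2-SVP in the gas phase, in electronic energy, above the reactant at its lowest located minimum. Alongside it goes a reaction energy of -12.6 kcal/mol at ωB97X-D/def2-SVP//B3LYP-D3(BJ)/def2-SVP in the gas phase, in electronic energy, between the reactant and the product, each at its lowest located minimum. Set against B3LYP-D3(BJ)/def2-SVP, ωB97X-D/def2-SVP//B3LYP-D3(BJ)/def2-SVP raises the barrier, counted from the reactant at its lowest located minimum, by 6.3 kcal/mol; both barriers are in electronic energy in the gas phase.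

Finally we hold that functional and change the basis set, which brings a 33.0 kcal/mol barrier at ωB97X-D/6-311+G(d,p)//B3LYP-D3(BJ)/def2-SVP in the gas phase, in electronic energy, above the reactant at its lowest located minimum. With it comes a reaction energy of -14.7 kcal/mol at ωB97X-D/6-311+G(d,p)//B3LYP-D3(BJ)/def2-SVP in the gas phase, in electronic energy, between the reactant and the product, each at its lowest located minimum. Set against B3LYP-D3(BJ)/def2-SVP, ωB97X-D/6-311+G(d,p)//B3LYP-D3(BJ)/def2-SVP raises the barrier, counted from the reactant at its lowest located minimum, by 3.8 kcal/mol; both barriers are in electronic energy in the gas phase.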